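Look first at the groups on the reacting atoms, as drawn: `c1(n(c2c(cc([C:2]#[CH:1])nc2)c1)C)C(N1Cc2ccc(cc2CC1)CN(C)C)=O.O(C)c1ccc([N:8]=[N+:9]=[N-:7])cc1>>N1(C(c2cc3cc(-[c:2]4[n:7][n:9][n:8](-c5ccc(cc5)OC)[cH:1]4)ncc3n2C)=O)CCc2cc(CN(C)C)ccc2C1`. C1 is the terminal alkyne carbon and bears one hydrogen. C2 bears a six-membered ring, and the ring carbon joined to C2 sits next to that ring's nitrogen. On the other partner, N8 bears the methoxyphenyl ring, N9 is the central azide nitrogen and N7 is the terminal one. The amide and the dimethylamino group of the substrate stand on no reacting atom.

Which bonds have to change? C1-N8 forms and C2-N7 forms, and the new bonds close the ring of the product.

The reaction is a cycloaddition of an azide to a terminal alkyne that gives the 1,4-triazole.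

What would you guess from the drawing? The forecaster was given the structures, the changing bonds, the method and the questions, and no number. The forecaster reasoned that the barrier should come mainly from distorting the reactants, with the azide bending from linearity and the alkyne bending at both carbons. It reasoned that interaction energy should repay only part of this cost. The forecaster expected the ring on the alkyne and the methoxy group on the azide to help this pairing a little. It also expected dispersion contact between the anisyl ring and the large bicyclic system to lower the barrier slightly in the gas phase. The forecaster concluded that this barrier should sit a little under that of an unactivated pair.

For the geometry, the forecaster judged C1 the more electrophilic alkyne end and expected N8 to carry a large share of the azide's donor orbital. It expected C2 to stay less pyramidalised for conjugation with its ring. The forecaster concluded that C1-N8 should be a little shorter than C2-N7 at the transition state.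

How high is the step, then?

A neural network potential named OrbMol v2 produced the energies and geometries. The potential stands in for ωB97M-V with def2-TZVPD. Energies and geometries both include a correction from a small network trained on related steps at the potential's target DFT level.

Now the transition state: how far apart are the reacting atoms? The optimised structure has 2.11 Å for C1-N8 and 2.22 Å for C2-N7 at the saddle point.

The guess of 2.15 Å for C1-N8 proved 0.04 Å too long.

The forecast of 2.21 Å for C2-N7 proved 0.01 Å too short.

For the bonding itself, note that Wiberg bond orders and charges are those of GFN2-xTB. The forming bonds show C1-N8 with a bond order of 0.24 at the saddle and C2-N7 with a bond order of 0.23. Between the alkyne carbons stands C1-C2 with a bond order of 2.55. The azide unit has N8-N9 with a bond order of 1.44 and N9-N7 with a bond order of 2.10.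

For the height, the scale is gas-phase electronic energy, from the separated molecules. The climb comes out as an activation barrier of 20.6 kcal/mol. One starting conformer underlies the barrier.

The blind guess of 17.0 kcal/mol for the barrier came out 3.6 kcal/mol too low.

And the two sides of the step? The calculation finds a reaction energy that comes to -76.2 kcal/mol, between the isolated, relaxed molecules of the two sides.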